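`C[S:7]Cc1ccoc1.C=C[CH2:1][Cl:5]`

As drawn, the sulfur S7 carries a methyl group and a methylene group that links it to a furan ring, a five-membered ring with one oxygen. On the other partner, C1 is a methylene carbon that bears the chlorine Cl5 and stands next to a carbon-carbon double bond. The reaction is written `C[S:7]Cc1ccoc1.C=C[CH2:1][Cl:5]>>C=C[CH2:1][S@+:7](C)Cc1ccoc1.[Cl-:5]`. As drawn, from left to right, this step is a bimolecular alkylation of a sulfide by an alkyl halide to a sulfonium salt. S7-C1 forms and C1-Cl5 breaks, so two neutral molecules give a sulfonium cation and a chloride anion. In the drawn cation S7 carries three carbon groups: the methyl group, the furylmethyl group and the allyl group.

The forecaster pictured the lone pair of S7 attacking C1 from the side opposite Cl5. From these structures one would expect a single displacement through one transition state, with no intermediate on the way. The forecaster reasoned that the two bonds would change together, with neither leading the other. The forecaster argued that ions from neutral partners should draw the transition state toward the product side, but that the allylic position and the polar medium should pull it back to the middle. The forecaster judged that the double bond next to C1 should lower the barrier by conjugation. It guessed the height of that barrier from an activated allylic chloride meeting a sulfide in a polar continuum.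

Unless something else is named, an energy here is an electronic energy at B3LYP-D3(BJ)/ma-def2-SVP (with p functions on hydrogen) in a conductor-like polarizable continuum model of acetonitrile, and a barrier is counted from the complex of the two partners; the geometries were optimised in that medium too. Bond orders are Wiberg bond orders in the IAO basis. On the shape of the path, the blind forecast that the path would run in one stage holds: the path has a single stage. For S7-C1 and C1-Cl5, the calculation finds that 1% into the stretch of the path in which the bonds change, the electronic energy at B3LYP-D3(BJ)/ma-def2-SVP (with p functions on hydrogen) in a conductor-like polarizable continuum model of acetonitrile stands at 3.0 kcal/mol above the complex of the two partners; S7-C1 is 3.09 Å long (bond order 0.03), C1-Cl5 is 1.93 Å long (0.85).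

Where does the transition state lie? The transition state comes at 45% of the stretch of the path in which the bonds change. As for its position by bond order, the blind forecast that the transition state would be central holds: the two forming and breaking bonds have made 47% of their change in bond order at the transition state, on average: by that measure (under 40% early, over 60% late) it is central; where it lies on the way, in per cent of the stretch, is another measure.

And do S7-C1 and C1-Cl5 change together? The blind forecast that the two bonds would change together along the path does not hold: along the path C1-Cl5 changes before S7-C1. Along the computed path, C1-Cl5 reaches half of its change at 36% of the stretch of the path in which the bonds change, while S7-C1 reaches half of its change at 62% of that stretch.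

How high is the transition state? The climb comes out as a barrier of 21.3 kcal/mol in electronic energy above the complex of the two partners at ωB97M-V/def2-TZVP//B3LYP-D3(BJ)/ma-def2-SVP (with p functions on hydrogen) in a conductor-like polarizable continuum model of acetonitrile. On the path itself the climb is a barrier of 10.9 kcal/mol in electronic energy above the complex of the two partners at B3LYP-D3(BJ)/ma-def2-SVP (with p functions on hydrogen) in a conductor-like polarizable continuum model of acetonitrile. The blind forecast of 20.0 kcal/mol for the barrier in electronic energy above the complex of the two partners at B3LYP-D3(BJ)/ma-def2-SVP (with p functions on hydrogen) in a conductor-like polarizable continuum model of acetonitrile came out 9.1 kcal/mol too high.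

Turning again to S7-C1 and C1-Cl5, 99% into the stretch of the path in which the bonds change, the electronic energy at B3LYP-D3(BJ)/ma-def2-SVP (with p functions on hydrogen) in a conductor-like polarizable continuum model of acetonitrile stands at 1.2 kcal/mol below the complex of the two partners; S7-C1 is 2.00 Å long (bond order 0.84), C1-Cl5 is 3.06 Å long (0.03). The point at 99% of that stretch is not the path's end: its energy stands 8.4 kcal/mol above the minimum at the product end of the path. The calculation gives a reaction energy of -9.6 kcal/mol in electronic energy between the minima at the two ends of the path at B3LYP-D3(BJ)/ma-def2-SVP (with p functions on hydrogen) in a conductor-like polarizable continuum model of acetonitrile.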